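Take the two partners as drawn, groups first. In `CC/[CH:6]=[N+:8](/C)[CH2-:7]`, C6 carries an ethyl group and a hydrogen and is double-bonded to N8. N8 carries a methyl group and the formal plus charge. Its other neighbour is C7, a methylene end with the formal minus charge. In `Br[C:9]#[CH:2]`, the two alkyne carbons are C9, which carries the bromine, and C2, which carries a hydrogen. The chain C6, N8, C7 has a carbon at each end, and the alkyne has two carbons joined by the triple bond C9-C2.

The step as drawn is `CC/[CH:6]=[N+:8](/C)[CH2-:7].Br[C:9]#[CH:2]>>CC[C@@H:6]1[N:8](C)[CH2:7][CH:2]=[C:9]1Br`. As drawn, from left to right, this step is a 1,3-dipolar cycloaddition of an azomethine ylide to an alkyne.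

Two bonds form. C6-C9 forms between the carbon with the ethyl group and the carbon with the bromine. C7-C2 forms between the methylene end and the alkyne carbon with the hydrogen. C6-N8 drops to a single bond, and C9-C2 drops from a triple to a double bond. The product, `CC[C@H]1C(Br)=CCN1C`, is a five-membered ring with the nitrogen in it. In that ring the nitrogen keeps its methyl group, the ethyl group stays on its carbon next to the nitrogen, and the bromine stays on a carbon of the ring double bond. The formal charges on the nitrogen and the methylene end are gone in the product.

Now for the numbers. Energies are given in electronic energy at B3LYP-D3(BJ)/def2-SVP in the gas phase, unless something else is named, and a barrier is counted from the complex of the two partners. The bond orders are of Wiberg's kind, in the IAO basis.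

The two gaps to read along the path are C6-C9 and C7-C2. 1% into the stretch of the path in which the bonds change, the electronic energy at B3LYP-D3(BJ)/def2-SVP in the gas phase stands at 1.2 kcal/mol above the complex of the two partners; C6-C9 is 2.78 Å long (bond order 0.07), C7-C2 is 2.90 Å long (0.08).

Where does the transition state lie? 15% of the stretch of the path in which the bonds change lies before the transition state. How far have the bond changes come at that point? Judged by how far the bond changes have come at the transition state, 13% on average (under 40% early, over 60% late), the transition state is early; the per cent of the stretch says where it lies on the way, which is another measure. How high is the climb to it? The climb comes out as a barrier in electronic energy above the complex of the two partners at B3LYP-D3(BJ)/def2-SVP in the gas phase that comes to 1.8 kcal/mol. Beside it stands a barrier in electronic energy above the complex of the two partners at ωB97M-V/def2-TZVP//B3LYP-D3(BJ)/def2-SVP in the gas phase that comes to 3.2 kcal/mol. The path has a single stage.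

Back to C6 and C9, and to C7 and C2. 52% into the stretch of the path in which the bonds change, the electronic energy at B3LYP-D3(BJ)/def2-SVP in the gas phase stands at 14.2 kcal/mol below the complex of the two partners; C6-C9 is 2.02 Å long (bond order 0.63), C7-C2 is 2.33 Å long (0.53). From the point at 52% of that stretch the energy has 72.4 kcal/mol yet to fall to the minimum at the product end of the path. The calculation gives a -86.6 kcal/mol reaction energy in electronic energy between the minima at the two ends of the path at B3LYP-D3(BJ)/def2-SVP in the gas phase.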